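In `COCO[C:6](=[O:5])[N:4](C)[Si:7](C)(C)C>>COCO/[C:6]([O:5][Si:7](C)(C)C)=[N:4]\C`, N4 of the reactant carries a methyl group and a trimethylsilyl group whose silicon is Si7, and its third neighbour is the carbonyl carbon C6, which bears O5 as its double-bonded oxygen and a methoxymethoxy group as its remaining substituent.

The step drawn here, read from left to right, is a 1,3-shift of a silyl group from nitrogen to oxygen.

The reactant is a methoxymethyl carbamate, with its carbonyl group at C6 and O5. The product is a silyl methoxymethyl carbonimidate, an open-chain molecule in which C6 is double-bonded to N4 and singly bonded to two oxygens, O5 and the oxygen of the methoxymethoxy group. On the product side the Si7-O5 bond is new, and the Si7-N4 bond is gone. Si7 carries three methyl groups and, in the reactant, N4 as its fourth neighbour; in the product O5 takes that place. The N4-C6 bond rises to a double bond, and the C6-O5 bond drops to a single bond. N4 is left with two neighbours, its methyl carbon and C6. O5 changes from a terminal carbonyl oxygen to a bridge between C6 and Si7. Reactant and product are isomers, each neutral as drawn.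

The energies are electronic, in the gas phase; both levels are run on one set of geometries, from B3LYP-D3(BJ)/def2-SVP; by reaction energy is meant the difference between the reactant and the product, each at its lowest located minimum. From B3LYP-D3(BJ)/def2-SVP to B3LYP-D3(BJ)/def2-TZVP this step's reaction energy goes from 10.6 kcal/mol to 9.4 kcal/mol: the reaction energy shifts by -1.2 kcal/mol. Among the 198 steps counted for this class, the median shift is -1.7 kcal/mol, with eight of ten between -2.3 kcal/mol and -1.5 kcal/mol; this step, one of those counted, lies over that span. For a further step of this class, the estimate of the reaction energy at B3LYP-D3(BJ)/def2-TZVP is the value at B3LYP-D3(BJ)/def2-SVP less 1.7 kcal/mol, allowing 0.6 kcal/mol, that span's farthest reach from its median; the margin tells how well the one level can stand in for the other in this class, not how accurate either is. On this step: 10.6 kcal/mol less 1.7 kcal/mol gives 8.9 kcal/mol; the value computed at B3LYP-D3(BJ)/def2-TZVP is 9.4 kcal/mol, 0.5 kcal/mol away, inside the margin; since the margin is the span's longer side, a step beyond the end nearer the median can still lie inside it.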